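Reacting atoms first. In the alkene `CC(=O)OC[C:6]1=[CH:8]CCC1`, C6 and C8 are the two ends of the double bond of a cyclopentene ring. C6 carries an acetoxymethyl group, an acetate ester tied on through a methylene, and C8 carries one hydrogen. Each of the two also has a ring methylene as a neighbour. The partner is nitrous oxide, `[N-:3]=[N+:2]=[O:5]`, a chain of three atoms: N3 at one end with a formal negative charge, N2 in the middle with a formal positive charge, and O5 at the other end. The product side is the single molecule `CC(=O)OC[C@:6]12CCC[C@H:8]1[N:3]=[N:2][O:5]2`. As drawn, from left to right, this step is a 1,3-dipolar cycloaddition of nitrous oxide to an alkene.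

Two bonds form: O5-C6, at the carbon bearing the side chain, and N3-C8, at the carbon bearing the hydrogen. O5-N2 drops to a single bond, and C6-C8 drops to a single bond. The product is drawn with no formal charges. It is bicyclic: the carbocycle shares C6-C8 with a new five-membered ring running C6, O5, N2, N3, C8. C6 now has four neighbours, none of them hydrogen: O5, C8, a ring methylene and the side-chain methylene. C6 and C8 are both drawn as stereocentres.

Both levels are run on one set of geometries, from B3LYP-D3(BJ)/def2-SVP; reaction energies are differences between the separate, relaxed molecules of the two sides; the energies are electronic, in the gas phase. From B3LYP-D3(BJ)/def2-SVP to ωB97M-V/def2-TZVP this step's reaction energy goes from -13.3 kcal/mol to -17.3 kcal/mol; that is a shift of -4.0 kcal/mol. Over 152 counted steps of this class, the same change of level shifts the reaction energy by -5.0 kcal/mol in the median, by -6.2 kcal/mol to -3.9 kcal/mol in eight of ten; this step, one of those counted, lies inside that span. On a further step of the class, the reaction energy at ωB97M-V/def2-TZVP is estimated as the one at B3LYP-D3(BJ)/def2-SVP less 5.0 kcal/mol, with a margin of 1.2 kcal/mol, that span's farthest reach from its median; the margin tells how well the one level can stand in for the other in this class, not how accurate either is. For this step the rule yields -13.3 kcal/mol less 5.0 kcal/mol, that is -18.3 kcal/mol; the value computed at ωB97M-V/def2-TZVP is -17.3 kcal/mol, 1.0 kcal/mol away, inside the margin.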